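`C[C:3]1=[C:8](F)[CH2:1][C:4](=O)[O:7][CH2:5]1`

The question is what replacing the fluoro group on C8 with an acetyl group does to the barrier for loss of carbon dioxide from this ring, and what differs at the transition state.

The fluoro member `C[C:3]1=[C:8](F)[CH2:1][C:4](=O)[O:7][CH2:5]1` and the acetyl member `CC(=O)[C:8]1=[C:3](C)[CH2:5][O:7][C:4](=O)[CH2:1]1` are six-membered rings that hold an ester group and one ring double bond. In both, C3 carries a methyl group and is double-bonded to C8, and C8 carries the group that varies. C8 is bonded to C1, C1 to the ester carbon C4, C4 to the ring oxygen O7, and O7 to C5, which closes the ring at C3. The bonds C1-C4 and C5-O7 break, which sets free carbon dioxide and leaves the diene, `[CH2:5]=[C:3](C)[C:8](=[CH2:1])F` for the fluoro member and `[CH2:5]=[C:3](C)[C:8](=[CH2:1])C(C)=O` for the acetyl member. C1-C8 rises to a double bond, C3-C5 rises to a double bond, C4-O7 rises to a double bond, and C8-C3 drops to a single bond. The varied group sits on C8, an atom that keeps all its neighbours while both of its ring bonds change order. C8 stands next to C1, the atom at which C1-C4 breaks.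

From these structures the forecaster reasoned that C1 would take on partial radical and carbanion-like character as C1-C4 stretched. It reasoned, mistakenly, that an acetyl group on C8 would spread that character into its own carbonyl across the forming diene; in fact C8 is the middle carbon of the allyl unit C1-C8-C3, so that character can spread to C3 but not into a group on C8. The fluorine atom was thought to offer far less of this supposed help. It reasoned that the shared ring opening and the shared methyl group on C3 would limit the gap between the members. The forecaster expected the acetyl member to have the lower barrier, and it guessed a figure for the gap.

Energies are given in electronic energy at ωB97M-V/def2-TZVP//B3LYP-D3(BJ)/def2-SVP in the gas phase, unless something else is named, and a barrier is counted from the reactant at its lowest located minimum. The blind forecast that the acetyl member would have the lower barrier does not hold: the barrier in electronic energy above the reactant at its lowest located minimum at ωB97M-V/def2-TZVP//B3LYP-D3(BJ)/def2-SVP in the gas phase for the acetyl member, 47.6 kcal/mol, is higher than that for the fluoro member, 43.4 kcal/mol. On the size of the gap, the blind forecast of 2.0 kcal/mol for the gap by which the acetyl member would lie below the other, both barriers taken in electronic energy above the reactant at its lowest located minimum at ωB97M-V/def2-TZVP//B3LYP-D3(BJ)/def2-SVP in the gas phase, came out 6.2 kcal/mol too large. In the calculation, the barrier in electronic energy above the reactant at its lowest located minimum at ωB97M-V/def2-TZVP//B3LYP-D3(BJ)/def2-SVP in the gas phase of the acetyl member lies 4.2 kcal/mol above that of the fluoro member.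

Now the transition state of each member. By bond order is meant the Wiberg bond order in the IAO basis, by charge the IAO charge, at B3LYP-D3(BJ)/def2-SVP. Next come the two breaking bonds, C1-C4 and C5-O7. C5-O7 is further along than C1-C4 at the transition state of the fluoro member, and at the transition state of the acetyl member, C5-O7 is further along than C1-C4. The two members are about the same in the mean share of their change in bond order that the two breaking bonds have made, the charge on C5, the charge on C4 and the synchronicity, all at the transition state. The transition state is central in both members. As for where the step ends, the reaction energy in electronic energy between the separate, relaxed molecules of the two sides at ωB97M-V/def2-TZVP//B3LYP-D3(BJ)/def2-SVP in the gas phase for the acetyl member, 3.5 kcal/mol, is higher than that for the fluoro member, 0.7 kcal/mol.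

Two charges at the transition state remain to be read. The ester oxygen in the ring shows -0.44 e on O7 at the transition state of the fluoro member beside -0.42 e on O7 at the transition state of the acetyl member. C8 stands next to C1, and C1 is the atom to ask about now. The charge on C1 at the transition state of the acetyl member, -0.30 e, is more positive than that at the transition state of the fluoro member, -0.35 e. Does the charge on C1 go along with the barrier in this pair?

In this pair the lower barrier in electronic energy above the reactant at its lowest located minimum at ωB97M-V/def2-TZVP//B3LYP-D3(BJ)/def2-SVP in the gas phase goes with the more negative charge on C1 at the transition state.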